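What sits at the reacting atoms of `C[c:8]1[n:7][n:3][cH:10][n:5][n:9]1.C[C:11]#[CH:4]>>C[C@@:8]12[N:7]=[N:3][C@@H:10]([N:5]=[N:9]1)[CH:4]=[C:11]2C`? In the ring, C8 bears a methyl group and C10 a hydrogen; on the alkyne, C11 bears a methyl group and C4 a hydrogen.

The step drawn here, read from left to right, is a Diels-Alder reaction of an azine with an alkyne.

What are the molecules on the two sides? On the left stand a six-membered ring of four nitrogens and two carbons, running C8, N7, N3, C10, N5, N9, and propyne, whose triple bond is C11-C4. On the right stands one bicyclic molecule with C8 and C10 as its bridgeheads, joined by three bridges of two atoms each: N7 and N3, N9 and N5, C11 and C4. Each bridgehead has four neighbours: C8 the methyl carbon, N7, N9 and C11; C10 the hydrogen, N3, N5 and C4.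

Which bonds are new? C8-C11 forms between the two carbons that bear methyl groups, and C10-C4 forms between the two that bear hydrogens.

Which bonds are gone? No bond between labelled atoms breaks. C11-C4 drops to a double bond. C8-N7, C8-N9, N3-C10 and N5-C10 drop to single bonds. N7-N3 and N9-N5 rise to double bonds.

Electronic energies in the gas phase are used throughout; by reaction energy is meant the difference between the separate, relaxed molecules of the two sides; one set of geometries, optimised at B3LYP-D3(BJ)/def2-SVP, serves both levels.

For this step the calculation gives a reaction energy of -36.0 kcal/mol at M06-2X/def2-TZVP and of -38.6 kcal/mol at ωB97M-V/def2-TZVP, a shift of -2.6 kcal/mol.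

For this class (182 counted steps), the shift has its median at -3.1 kcal/mol; -4.0 kcal/mol to -2.2 kcal/mol holds eight of ten; among those counted, this step lies inside that span.

For a further step of this class, the class's rule gives that step's reaction energy at ωB97M-V/def2-TZVP as the one at M06-2X/def2-TZVP less 3.1 kcal/mol, allowing 0.9 kcal/mol (how far that span reaches from its median); what the margin covers is the shift's spread among the counted steps, not the error of either level.

Worked on this step, -36.0 kcal/mol less 3.1 kcal/mol makes -39.1 kcal/mol, where ωB97M-V/def2-TZVP gives -38.6 kcal/mol; the two values lie 0.5 kcal/mol apart, inside the margin; taken over unchanged, the value at M06-2X/def2-TZVP would lie 2.6 kcal/mol from the one at ωB97M-V/def2-TZVP.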